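Start with what hangs on the reacting atoms of `CC(C)(C)/[CH:4]=[CH:8]/[O:2][CH2:1]/[CH:3]=[CH:6]/C`. C4 carries a tert-butyl group and is double-bonded to C8, which is bonded to the ether oxygen O2. On the other side of O2 sits the methylene C1, then the double bond from C3 to C6, and C6 carries a methyl group. Both double bonds are drawn trans. In the product `CC(C)(C)[C@@H:4]([C@@H:6](C)[CH:3]=[CH2:1])[CH:8]=[O:2]` the tert-butyl carbon and the methyl carbon are joined, C8 has become an aldehyde carbon and C1 a terminal alkene carbon. One bond, C4-C6, forms. One bond, O2-C1, breaks. C8-O2 rises to a double bond, and so does C1-C3. C4-C8 drops to a single bond, as does C3-C6. The six reacting atoms form a ring at the transition state, and its shape here is a boat.

What would one make of this from the drawings alone? The forecaster reasoned that a boat should cost more than the chair version of such a shift. It thought that the tert-butyl group on C4 and the methyl group on C6 would add further to the barrier. On the sequence, the forecaster argued that the oxygen lone pairs should help the carbon-oxygen bond to go, and that the carbonyl group should begin to develop soon. It also expected the tert-butyl group to hold C4 back from C6, so that the carbon-carbon bond would come second. The forecaster judged that swapping an ether bond for a strong carbonyl bond should release energy, and it concluded that the transition state would be early. It pictured one continuous event through one transition state, and it expected no intermediate on the way.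

Now to the calculated path, with two conventions to settle. For the energies, the level is B3LYP-D3(BJ)/def2-SVP in the gas phase and the energies are given in electronic energy, unless something else is named; a barrier is counted from the minimum at the reactant end of the path. For the electronic bookkeeping, charges are IAO charges and bond orders are Wiberg bond orders in the IAO basis.

The place to look at the reactant end of the path is the pair of ends that must meet, C4 and C6, and the ether bond from O2 to C1: at 1% of the stretch of the path in which the bonds change the electronic energy at B3LYP-D3(BJ)/def2-SVP in the gas phase is 16.2 kcal/mol above the minimum at the reactant end of the path, with C4-C6 at 2.79 Å (bond order 0.03), O2-C1 at 1.50 Å (0.86).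

How do the two bonds share the work from there? O2-C1 reaches half of its change at 30% of the stretch of the path in which the bonds change, and C4-C6 reaches half of its change at 56% of that stretch. On the sequence, the blind forecast that O2-C1 would change before C4-C6 along the path holds: along the path O2-C1 changes before C4-C6.

Where does the top of the hill sit in all this? In the calculation, the transition state comes at 42% of the stretch of the path in which the bonds change. The blind forecast that the transition state would be early does not hold: judged by how far the bond changes have come, the transition state is central.

How high is that top? The path itself has a barrier in electronic energy above the minimum at the reactant end of the path at B3LYP-D3(BJ)/def2-SVP in the gas phase that comes to 32.8 kcal/mol. A single-point energy on the same geometries yields a barrier in electronic energy above the minimum at the reactant end of the path at ωB97M-V/def2-TZVP//B3LYP-D3(BJ)/def2-SVP in the gas phase that comes to 40.0 kcal/mol. As to the height, the blind forecast of 33.0 kcal/mol for the barrier in electronic energy above the minimum at the reactant end of the path at B3LYP-D3(BJ)/def2-SVP in the gas phase lies 0.2 kcal/mol over the calculated value and counts as a hit.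

What remains is the product end, where the same two distances are worth reading again, now with the new carbon-carbon link and the departed oxygen in mind: at 100% of the stretch of the path in which the bonds change the electronic energy at B3LYP-D3(BJ)/def2-SVP in the gas phase is 10.4 kcal/mol above the minimum at the reactant end of the path, with C4-C6 at 1.73 Å (bond order 0.88), O2-C1 at 2.62 Å (0.01).

Last, the profile as a whole: the blind forecast that the path would run in one stage holds: the path has a single stage.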